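`CC[N+:6](=[CH2:3])[O-:7].C[C:1]#[C:9]Br>>CC[N:6]1[CH2:3][C:1](C)=[C:9](Br)[O:7]1`

`c1ccc([N+:6](=[CH2:3])[O-:7])cc1.C[C:1]#[C:9]Br>>C[C:1]1=[C:9](Br)[O:7][N:6](c2ccccc2)[CH2:3]1`

As drawn, from left to right, either reaction is a 1,3-dipolar cycloaddition of a nitrone to an alkyne.

The single change between the two structures is the group on N6: an ethyl group in the ethyl member, a phenyl ring in the phenyl member. Everything else in the drawings is shared. The nitrone in each is a three-atom chain: the methylene carbon C3 is double-bonded to N6, which bears the formal positive charge, and N6 is singly bonded to O7, which bears the formal negative charge. The partner in each is the same alkyne, with a methyl group on C1 and a bromine on C9, joined by the triple bond C1-C9. In both reactions two bonds form: C3-C1 and O7-C9. No bond breaks outright in the drawing. C3-N6 drops to a single bond, and C1-C9 drops to a double bond. The varied group is attached directly to N6, which forms neither new bond; N6 is next to C3 and O7, the two nitrone atoms that do. The products are neutral five-membered rings running N6, C3, C1, C9, O7, with the formal charges gone. Each keeps the methyl on C1, the bromine on C9 and the varied group on N6, ethyl or phenyl.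

Every barrier below is an electronic energy at B3LYP-D3(BJ)/def2-SVP; each structure is the one optimised in the gas phase, with the solvent model added by a single-point calculation; two barriers that lie 1.0 kcal/mol or less apart count as too close to call; the two barriers have the same kind of zero: the separated molecules.

In the gas phase the barrier is 10.2 kcal/mol for the ethyl member and 7.0 kcal/mol for the phenyl member; the gap is 3.2 kcal/mol, and the lower barrier is the phenyl member's.

In a conductor-like polarizable continuum model of acetonitrile the calculation gives 12.3 kcal/mol for the ethyl member and 8.8 kcal/mol for the phenyl member: the phenyl member has the lower barrier, by 3.5 kcal/mol.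

The ethyl member's barrier moves by +2.1 kcal/mol from the gas phase to the conductor-like model of acetonitrile, the phenyl member's by +1.8 kcal/mol; the phenyl member's barrier less the ethyl member's makes a gap of -3.2 kcal/mol before the change and of -3.5 kcal/mol after, a move of 0.3 kcal/mol.

Taking the counted pairs of the class together, 438 pairs of 420 reactions, a single barrier moves by a median of 4.0 kcal/mol, the gap of a pair by a median of 0.4 kcal/mol, signs left aside; eight of ten gaps stay within 0.9 kcal/mol; the order that is called in the gas phase, in 285 pairs, stands in the conductor-like model of acetonitrile in 244, is turned round in 2 and is too close to call in 39; this pair is one of those counted.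

As for a further pair of this class, the gap in the conductor-like model of acetonitrile is estimated as the gap in the gas phase, plus or minus 0.9 kcal/mol in eight cases of ten; a single barrier is another matter: its median move, 4.0 kcal/mol, is at least twice the gap's, 0.4 kcal/mol; how true the continuum model is lies outside these numbers.

Worked on this pair: a move of 0.3 kcal/mol, within the allowance of 0.9 kcal/mol; the order of the two holds, with the phenyl member the lower in the gas phase as in the conductor-like model of acetonitrile.

How often such an estimate holds was counted on some computed cases of the class; for further cases it may hold less often.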